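`C[C@@:1]1(c2ccc([N+](=O)[O-])cc2)[CH2:3][C:6](=O)[O:5]1`

The bonds that have to be broken are C3-C1 and O5-C6, both of them bonds of one ring, labelled in the reaction `C[C@@:1]1(c2ccc([N+](=O)[O-])cc2)[CH2:3][C:6](=O)[O:5]1>>C[C:1](c1ccc([N+](=O)[O-])cc1)=[O:5].O=[C:6]=[CH2:3]`. The reactant `C[C@@:1]1(c2ccc([N+](=O)[O-])cc2)[CH2:3][C:6](=O)[O:5]1` is a lactone with a four-membered ring. Going round that ring, the atoms are C1, C3, C6 and O5, and O5 closes back onto C1. The products are the ketone `CC(=O)c1ccc([N+](=O)[O-])cc1` and ketene, `C=C=O`. The step drawn here, read from left to right, is a [2+2] cycloreversion of a beta-lactone to a ketene and a carbonyl compound.

Two bonds break, C3-C1 and O5-C6, and these two bonds share no atom. Each of the two remaining ring bonds goes off into a product of its own. C3-C6 rises to a double bond, and this pair of atoms, with the carbonyl oxygen already on C6, makes up the ketene. C1-O5 rises to a double bond, and this pair of atoms makes up the carbonyl group of the ketone. The ring oxygen O5 thus becomes a carbonyl oxygen, while the oxygen on C6 stays on C6 throughout.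

The substituents all stand on one ring atom. C1 bears a methyl group and a phenyl ring, and it carries no hydrogen. Its four neighbours are the methyl carbon, the phenyl carbon, C3 and O5, and it is a stereocentre as drawn. In the ketone, C1 has three neighbours and is a stereocentre no longer. The phenyl ring carries a nitro group para to its bond to C1, and that group has the usual pair of formal charges, plus on nitrogen and minus on one oxygen, so that each molecule is neutral overall. C3 is a methylene carbon with two hydrogens and remains the methylene end of the ketene. C6 is the carbonyl carbon of the ester group, bonded to C3, O5 and its carbonyl oxygen, and it bears no further group. The methyl group, the phenyl ring and the nitro group all pass into the ketone, next to the new carbonyl group at C1.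

A bond's progress is the share made of its change in Wiberg bond order from end to end of the path; the energies, electronic, in the gas phase, at B3LYP-D3(BJ)/def2-SVP, count from the minimum at the reactant end of the path. This step's barrier is 48.0 kcal/mol and its reaction energy +21.0 kcal/mol. The saddle point has C3-C1 at 2.42 Å (bond order 0.28) and O5-C6 at 1.63 Å (bond order 0.59). 57%: so far, on the mean, the two breaking bonds have come at the saddle point; over 143 steps of the class, computed alike, the median is 62%, and the middle eight tenths run from 55% to 68%: this step lies inside that span. Up to a reaction energy of +25.4 kcal/mol, their median, these steps make up the less uphill half, with saddle points at a median of 57%; the other half at 65%: in this class the bonds have come less far at the saddle points of the less uphill steps; this step is of the less uphill half. Beside two other classes computed alike, from the most downhill on, each with its median reaction energy and the median of how far the bonds have come at its saddle points: 145 steps of the kind a 1,3-dipolar cycloaddition of an azide to an alkyne: -66.6 kcal/mol, 22%; 657 steps of the kind a 1,3-dipolar cycloaddition of a diazo compound to an alkene: -23.3 kcal/mol, 34%; this step's own class, 143 steps: +25.4 kcal/mol, 62%. Eight of ten or more of the steps of this step's class keep within 7 points of its median; allow for as much on a next step of the class; less far the less uphill that next step is. At the more reliable ωB97M-V/def2-TZVP the median reaction energy for the 1,3-dipolar cycloaddition of a diazo compound to an alkene would be about -31 kcal/mol in place of -23.3 kcal/mol.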